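Start with what sits on the reacting atoms in this reaction: `CC(C)/[CH:1]=[S+:5]/[O-:4].C[C:2]#[C:7]c1ccccn1>>CC(C)[C@H:1]1[S:5][O:4][C:2](C)=[C:7]1c1ccccn1`. Take the partner on the left, `CC(C)/[CH:1]=[S+:5]/[O-:4]`. Its carbon C1 carries an isopropyl group and one hydrogen, and it is doubly bonded to the sulfur S5. That sulfur holds a formal plus charge and bears the oxygen O4, which holds a formal minus charge. Now the other partner, `C[C:2]#[C:7]c1ccccn1`. Here C2 and C7 are the two ends of a triple bond. C2 carries a methyl group. C7 carries a pyridine ring, attached through the ring carbon next to the ring nitrogen, so that nitrogen stands two bonds away from C7.

The step drawn here, read from left to right, is a 1,3-dipolar cycloaddition of a sulfine (a thiocarbonyl oxide) to an alkyne.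

So what do you follow through this step? Read the labels across the arrow. C1 ends up bonded to C7, so C1-C7 is a new bond. O4 ends up bonded to C2, so O4-C2 is a new bond as well. Two bonds form, then, and each joins an atom of the sulfine to an atom of the alkyne. Note which ends pair up: the carbon with the isopropyl group meets the carbon with the pyridine ring, and the oxygen meets the carbon with the methyl group.

Does any bond break? As drawn, none does. C1-S5 drops to a single bond, and C7-C2 drops to a double bond. S5-O4 is drawn as a single bond on both sides of the arrow, and the formal charges on S5 and O4 are gone in the product.

What comes out? The product is `C[C:2]1=[C:7](c2ccccn2)[C@@H:1](C(C)C)[S:5][O:4]1`. Its ring has five members, running C1, S5, O4, C2, C7 and back to C1. C1 is now a ring carbon that still carries the isopropyl group and the hydrogen, and it is bonded to S5 and C7. C2 keeps its methyl group and now bears O4. C7 keeps its pyridine ring. The double bond of the new ring lies between C2 and C7, and S5 stands between C1 and O4 with no group of its own.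

And at the saddle point? There the reacting atoms C1, C7, C2, O4 and S5 form a ring of five atoms.

Energies are electronic, at B3LYP-D3(BJ)/def2-SVP in the gas phase, counted from the complex of the two partners; how far a bond has come means the share made of its change in Wiberg bond order between the path's two ends. The barrier comes to 18.8 kcal/mol, the reaction energy to -57.3 kcal/mol. The saddle point has C1-C7 at 2.29 Å (bond order 0.30) and O4-C2 at 2.08 Å (bond order 0.32). On the mean the two forming bonds have come 30% of their way at the saddle point; the 405 steps of its class computed alike show a median of 30%, eight of ten between 28% and 31%: this step lies at that median. Halved at the median of their reaction energies, -57.5 kcal/mol, these steps show a median of 29% at the saddle points of the more downhill half and of 30% in the other half: within a point of each other: in this class the two halves do not part; this step is of the less downhill half. Beside two other classes computed alike, from the most downhill on, each with its median reaction energy and the median of how far the bonds have come at its saddle points: this step's class, 405 steps: -57.5 kcal/mol, 30%; a [2+2] cycloaddition of two ketenes to a 4-alkylidene beta-lactone (the diketene type), 251 steps: -30.8 kcal/mol, 33%; a [2+2] cycloreversion of a beta-lactone to a ketene and a carbonyl compound, 143 steps: +25.4 kcal/mol, 62%. In this step's class the bonds have come within 2 points of the class's median in eight of ten or more of the steps: so much to allow for on a next step of the class. The def2-SVP basis is too small for the bonds of oxidised sulfur. With the geometries unchanged, a better level, ωB97M-V/def2-TZVP, gives this step a barrier of 25.5 kcal/mol and a reaction energy of -48.6 kcal/mol. At ωB97M-V/def2-TZVP the median reaction energy for this step's class would be about -50 kcal/mol in place of -57.5 kcal/mol.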